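The step is drawn as `C[C@@H]1[O:2][CH2:9][CH2:3]1>>CC([O+:2]=[CH-:9])[CH3:3]`, and the one substituent on its four-membered ring, a methyl group, sits on the unlabelled carbon bonded to both O2 and C3. Sorted by what happens to the bonds, this step stands with steps that start from one molecule, from two public data sets, recomputed at one level, in which likewise a carbon-hydrogen bond forms, a carbon-carbon bond breaks, a carbon-hydrogen bond breaks and a carbon-oxygen single bond becomes a double bond. The class takes in which changing bonds share an atom and leaves out all else in a structure; in size the members go up to 10 non-hydrogen atoms. The reactant is an oxetane, a saturated ring of one oxygen, O2, and three carbons. C9 is a methylene carbon bonded to O2 and C3, and it carries H9 and a second hydrogen. C3 is the neighbouring methylene carbon, bonded to C9 and to the methyl-bearing carbon. Two bonds break in the step: C3-C9, which opens the ring, and C9-H9. One bond forms, C3-H9, and H9 thereby changes its carbon from C9 to C3. C9-O2 rises to a double bond. Three of the named atoms, C3, C9 and H9, form a ring at the saddle point, and O2 lies outside it. The product is an open chain in which C3 has become a methyl group, giving O2 an isopropyl group. C9 bears one hydrogen and is bonded to O2 by the new double bond. The drawing places a formal positive charge on O2 and a formal negative charge on C9. Both barriers count from the minimum at the reactant end of the path, at B3LYP-D3(BJ)/def2-SVP in the gas phase, with geometries and harmonic frequencies of that level; in this class one molecule passes through the saddle point. The energy that vibrations keep at absolute zero, the zero-point energy, differs between starting point and saddle point: that difference is added to the electronic barrier. This step has an electronic barrier of 85.9 kcal/mol; with zero-point energy it stands at 81.6 kcal/mol: a correction of -4.3 kcal/mol. Counted over 199 of the class's steps, the correction has a median of -4.3 kcal/mol; the middle four fifths reach from -5.3 kcal/mol to -3.2 kcal/mol; the step told here lies inside that range. Taking 4.3 kcal/mol off the electronic barrier of each of these steps gave the one with zero-point energy to within 1.1 kcal/mol in at least four cases in five: the margin to keep. For this step the median correction gives 81.6 kcal/mol, the computed barrier 81.6 kcal/mol: a gap of 0.0 kcal/mol, inside the margin.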